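The bonds to be made and broken can be read from the step as drawn, `CN(C)C(=O)[C:9]([CH:5]=[CH2:1])=[CH2:2].FC[CH:4]=[O:8]>>CN(C)C(=O)[C:9]1=[CH:5][CH2:1][C@@H:4](CF)[O:8][CH2:2]1`. C1-C4 forms and C2-O8 forms. C1 and C2 are the two methylene ends of the diene `[CH2:1]=[CH:5][C:9](=[CH2:2])C(=O)N(C)C`, and C4 and O8 are the carbonyl carbon and oxygen of the aldehyde `[O:8]=[CH:4]CF`. C1-C5, C9-C2 and C4-O8 each drop to a single bond, and C5-C9 rises to a double bond. The drawn product therefore has a six-membered ring of C1, C4, O8, C2, C9 and C5, with the dimethylamide group on C9 and the fluoromethyl group on C4.

As drawn, from left to right, this step is a hetero-Diels-Alder reaction of a diene with a heterodienophile.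

The saddle point and the minima on both sides were optimised at B3LYP-D3(BJ)/def2-SVP. At the saddle point the reacting atoms form a ring of six atoms, and the shape is exo. Every other level in this discussion is a single point on those optimised structures. How high does the saddle point stand, and how far apart do these levels place it? What becomes of the reaction energy?

For what comes now, unless the sentence names something else, read every energy as electronic energy at B3LYP-D3(BJ)/def2-SVP in the gas phase and every barrier as measured from the separated molecules. The calculation gives a barrier that comes to 13.4 kcal/mol above the separated molecules, in electronic energy at B3LYP-D3(BJ)/def2-SVP in the gas phase. Staying with the same basis set, a single point returns a barrier that comes to 19.8 kcal/mol above the separated molecules, in electronic energy at B3LYP/def2-SVP//B3LYP-D3(BJ)/def2-SVP in the gas phase. On the other basis set of the series, the first functional yields a barrier that comes to 15.8 kcal/mol above the separated molecules, in electronic energy at PBE0-D3(BJ)/def2-TZVP//B3LYP-D3(BJ)/def2-SVP in the gas phase. The next single point shows a barrier that comes to 20.5 kcal/mol above the separated molecules, in electronic energy at M06-2X/def2-TZVP//B3LYP-D3(BJ)/def2-SVP in the gas phase. The series closes with a barrier that comes to 20.9 kcal/mol above the separated molecules, in electronic energy at ωB97M-V/def2-TZVP//B3LYP-D3(BJ)/def2-SVP in the gas phase.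

Now the reaction energies, taken in the same sequence. The optimised structures give a reaction energy that comes to -32.9 kcal/mol between the separate, relaxed molecules of the two sides, in electronic energy at B3LYP-D3(BJ)/def2-SVP in the gas phase. The next single point returns a reaction energy that comes to -28.4 kcal/mol between the separate, relaxed molecules of the two sides, in electronic energy at B3LYP/def2-SVP//B3LYP-D3(BJ)/def2-SVP in the gas phase. The calculation continues with a reaction energy that comes to -35.1 kcal/mol between the separate, relaxed molecules of the two sides, in electronic energy at PBE0-D3(BJ)/def2-TZVP//B3LYP-D3(BJ)/def2-SVP in the gas phase. Then comes a reaction energy that comes to -32.6 kcal/mol between the separate, relaxed molecules of the two sides, in electronic energy at M06-2X/def2-TZVP//B3LYP-D3(BJ)/def2-SVP in the gas phase. The series closes with a reaction energy that comes to -31.7 kcal/mol between the separate, relaxed molecules of the two sides, in electronic energy at ωB97M-V/def2-TZVP//B3LYP-D3(BJ)/def2-SVP in the gas phase.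

What separates each barrier from that of the optimising level? The dispersion term comes in a statement of its own. At B3LYP-D3(BJ)/def2-SVP, in electronic energy, the D3(BJ) dispersion term lowers the barrier, counted from the separated molecules, by 6.4 kcal/mol. Among the single points on the other basis set, from B3LYP-D3(BJ)/def2-SVP to PBE0-D3(BJ)/def2-TZVP//B3LYP-D3(BJ)/def2-SVP the barrier, counted from the separated molecules, rises by 2.4 kcal/mol; both barriers are in electronic energy in the gas phase. Next in the series, from B3LYP-D3(BJ)/def2-SVP to M06-2X/def2-TZVP//B3LYP-D3(BJ)/def2-SVP the barrier, counted from the separated molecules, rises by 7.1 kcal/mol; both barriers are in electronic energy in the gas phase. For the closing level, from B3LYP-D3(BJ)/def2-SVP to ωB97M-V/def2-TZVP//B3LYP-D3(BJ)/def2-SVP the barrier, counted from the separated molecules, rises by 7.5 kcal/mol; both barriers are in electronic energy in the gas phase.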